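What is joined to what in this step, and what does its barrier come to in two kinds of calculation?

Start with the groups at the reacting atoms, which you can read off the drawing: `C[N+:9](=[CH2:4])[CH2-:5].C[C:3]#[C:8]c1ccc(Br)cc1>>C[N:9]1[CH2:4][C:3](C)=[C:8](c2ccc(Br)cc2)[CH2:5]1`. As drawn, from left to right, this step is a 1,3-dipolar cycloaddition of an azomethine ylide to an alkyne. In the ylide, N9 carries a methyl group and the formal positive charge. Its two neighbours are both methylene ends: C4 is held by a double bond, while C5 is held by a single bond and carries the formal negative charge. In the alkyne, the triple bond C3-C8 has a methyl group on C3 and a para-bromophenyl group on C8. Each methylene end of the ylide meets one alkyne carbon: C4-C3 forms and C5-C8 forms, giving two new carbon-carbon single bonds. In the same step, C4-N9 drops to a single bond and C3-C8 drops to a double bond. The product is a ring of five atoms, in which N9 is a neutral amine nitrogen between the methylene groups C4 and C5, and the new ring double bond joins C3, bearing its methyl group, to C8, bearing its para-bromophenyl group.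

Barriers from the complex of the two partners, in electronic energy, in the gas phase, on geometries optimised at B3LYP-D3(BJ)/def2-SVP. At B3LYP/def2-SVP this step's barrier is 7.1 kcal/mol, at B3LYP-D3(BJ)/def2-SVP 4.4 kcal/mol: a move by -2.7 kcal/mol. The moves of 37 steps computed alike in its class have the median -2.3 kcal/mol; eight of ten of those steps lie between -3.1 kcal/mol and -1.0 kcal/mol: this step lies inside that span. The class's median added to the barrier at B3LYP/def2-SVP estimates the barrier at B3LYP-D3(BJ)/def2-SVP for a next step computed alike, 1.3 kcal/mol being the allowance: it held in eight of ten or more of these steps. This step's own two misses: 2.7 kcal/mol with nothing added, 0.4 kcal/mol with the median added (4.8 kcal/mol against 4.4 kcal/mol); the second is within the allowance. This step is itself among the 37 steps counted.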